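Bonds first, with the whole step on the page. `[Pd+:6]<-1(<-[P:4](CCC[P:5]1(C)C)(C)C)[CH2:2][CH2:3]c1ccccc1SC1=C(C[C@H](OC1=O)c1cccc(c1)C#N)O>>[PdH+:6]<-1<-2(<-[CH:3](=[CH2:2]2)c2ccccc2SC2C(O[C@@H](CC=2O)c2cccc(c2)C#N)=O)<-[P:5](C)(C)CCC[P:4]1(C)C` By the drawing, Pd6-H3 forms, and C3-H3 breaks; C3 joins Pd6 as part of the bound alkene. As drawn, the step is a beta-hydride elimination at cationic palladium. Note the rest of the alkyl chain: C2 sits on the metal, C3 carries an aryl ring, and the ortho position of that ring holds a sulfur linked to a lactone ring with a hydroxyl group and a cyanophenyl group. A neural network potential named OrbMol v2 yielded both geometries and energies. Now the metal's surroundings. In the starting complex Pd6 holds bis(dimethylphosphino)propane. At the start H3 and C3 are held by Pd6 in an agostic contact, which the drawing does not show. At the start C2 stands across Pd6 from P5, at the end the former H3 from P4; forms with the ligands rearranged were not examined. The whole is a cation with one charge, computed without a counterion.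

The forecaster worked blind, with the drawing, the type of step and a note on the start, and no number. It reasoned that the agostic cation had already stretched C3-H3 against the electron-poor metal, leaving only a short slide of H3 towards Pd6, and that the strongly donating diphosphine helped the metal accept a hydride, while its methyl groups added little crowding. It still ruled out a nearly absent barrier, as the new hydride had to sit opposite a strong donor, at a cost in energy. The aryl group on C3 favoured elimination, it judged, by making the breaking carbon benzylic, carrying positive character there and giving a conjugated alkene. Against that it set the weaker hold of the metal on an aryl alkene and the bulk of the ortho thioether-bearing lactone, and it treated the sulfur and the ring as distant spectators. Hydride-alkene species of this kind tended to lie slightly above their agostic isomers, it recalled, with the saddle point only a little above the product, and it committed to a small barrier and a slightly uphill step. It pictured a late saddle point, with Pd6-H3 almost a full hydride bond and C3-H3 well stretched.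

Now the calculation, following H3 first. C3-H3 is 1.19 Å at the start and 1.68 Å at the transition state. The guess for C3-H3 at the saddle point, 1.52 Å, ended up 0.16 Å too short. At the transition state Pd6-H3 is 1.60 Å, at the end 1.57 Å. For Pd6-H3 in the transition structure the guess, 1.60 Å, equals what was computed. Next come the carbons. At the start Pd6-C3 is 2.33 Å, at the transition state 2.26 Å. Pd6-C2 goes from 2.04 Å through 2.15 Å at the transition state to 2.31 Å. C2-C3 goes from 1.50 Å through 1.41 Å in the transition state to 1.37 Å. The phosphorus atoms come last among the geometry notes. At the start Pd6-P5 is 2.35 Å, at the saddle point 2.29 Å, at the end 2.24 Å. Pd6-P4 comes to 2.31 Å at the transition state, against 2.24 Å at the start and 2.37 Å at the end. At the start the angle C2-Pd6-P4 is 94°, at the transition state 93°, at the end 84°.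

Energies next, and the method matters here. OrbMol v2 imitates ωB97M-V/def2-TZVPD, and a small network taught at that level on similar steps corrected the electronic energies. Zero-point energy is not part of the electronic energies, and a hydrogen moves in this step. Counting starts at the starting minimum, in gas-phase electronic energy. The step takes a climb of 5.3 kcal/mol to the saddle point. The path was followed from a single starting conformer. On the barrier the forecaster named 5.0 kcal/mol, which is 0.3 kcal/mol too low. The step ends 1.2 kcal/mol above its start. On end minus start the forecaster offered 3.0 kcal/mol, which is 1.8 kcal/mol too high.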